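I start with the two drawings and nothing else. One partner is diazomethane, `[CH2:7]=[N+:5]=[N-:4]`. C7 is a bare methylene end, N5 is the middle nitrogen with the formal plus charge, and N4 is the terminal nitrogen with the formal minus charge. The other partner is `COC(=O)c1ccc([C:3]#[CH:9])cc1`. C9 carries a single hydrogen. C3 carries the benzene ring, and that ring bears the methyl ester group para to the triple bond. So I have two ends on each molecule, and I can see two ways to pair them.

One pairing joins C7 to C9 and N4 to C3: `[CH2:7]=[N+:5]=[N-:4].COC(=O)c1ccc([C:3]#[CH:9])cc1>>COC(=O)c1ccc([C:3]2=[CH:9][CH2:7][N:5]=[N:4]2)cc1`. I call it by its name, the substituted carbon at nitrogen path. The other pairing joins C7 to C3 and N4 to C9: `[CH2:7]=[N+:5]=[N-:4].COC(=O)c1ccc([C:3]#[CH:9])cc1>>COC(=O)c1ccc([C:3]2=[CH:9][N:4]=[N:5][CH2:7]2)cc1`. That is the substituted carbon at carbon path. Either way two bonds form and a five-membered ring closes, holding C3, C9, C7, N5 and N4. Either way C7-N5 drops to a single bond and the triple bond C3-C9 becomes a double bond. I fix the difference in my head: C3, the carbon with the benzene ring, has N4 as its new neighbour on one path and C7 on the other.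

What would someone predict from these structures alone? The forecaster reasoned that the ester group would make the alkyne electron-poor. It thought that the filled orbital of the dipole and the empty orbital of the alkyne would control the pairing. It reasoned that C7 would carry the largest coefficient of the filled orbital. It expected the largest coefficient of the empty orbital on C9. The best overlap should then come from joining C7 to C9 and N4 to C3. It thought that the slim nitrogen end would tolerate the aryl neighbour on C3. The forecaster expected that the substituted carbon at nitrogen path would have the lower barrier. It expected that a clear gap would separate the two barriers.

What follows is electronic energy at ωB97M-V/def2-TZVP on geometries from B3LYP-D3(BJ)/def2-SVP in the gas phase, with each barrier counted from the separated molecules, wherever nothing else is named. The blind forecast that the substituted carbon at nitrogen path would have the lower barrier holds: the barrier in electronic energy above the separated molecules at ωB97M-V/def2-TZVP//B3LYP-D3(BJ)/def2-SVP in the gas phase on the substituted carbon at carbon path, 17.1 kcal/mol, is higher than that on the substituted carbon at nitrogen path, 15.9 kcal/mol. Now the size of the separation. The blind forecast of 3.0 kcal/mol for the gap by which the substituted carbon at nitrogen path would lie below the other, both barriers taken in electronic energy above the separated molecules at ωB97M-V/def2-TZVP//B3LYP-D3(BJ)/def2-SVP in the gas phase, came out 1.8 kcal/mol too large, which counts as a hit.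

I write the separation down as the calculation has it. The barrier in electronic energy above the separated molecules at ωB97M-V/def2-TZVP//B3LYP-D3(BJ)/def2-SVP in the gas phase of the substituted carbon at carbon path lies 1.2 kcal/mol above that of the substituted carbon at nitrogen path. The substituted carbon at nitrogen path is favoured over the substituted carbon at carbon path, of the paths computed.

Then the products. The reaction energy in electronic energy between the separate, relaxed molecules of the two sides at ωB97M-V/def2-TZVP//B3LYP-D3(BJ)/def2-SVP in the gas phase on the substituted carbon at nitrogen path, -58.0 kcal/mol, is lower than that on the substituted carbon at carbon path, -56.5 kcal/mol.

I move back to the saddle points, and I need one definition for them: by bond order is meant the Wiberg bond order in the IAO basis, by charge the IAO charge, at B3LYP-D3(BJ)/def2-SVP. Where do they sit on the paths? The transition state is early in both paths. What do the two paths share there? The two paths are about the same in the mean share of their change in bond order that the two forming bonds have made, the charge on C7 and the charge on N4, all at the transition state.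

Now the balance between the two forming bonds, one path at a time. At the transition state of the substituted carbon at nitrogen path, N4-C3 is less advanced than C7-C9. C7-C3 and N4-C9 are about equally far along at the transition state of the substituted carbon at carbon path. I put a number on that balance. The synchronicity at the transition state of the substituted carbon at nitrogen path, 0.65, is smaller than that at the transition state of the substituted carbon at carbon path, 0.93.

Next I look at the two alkyne carbons at the saddle point. On one path I find C3 with a charge of -0.07 e at the transition state of the substituted carbon at nitrogen path, next to C9 with a charge of -0.22 e. On the other I find C3 with a charge of -0.06 e at the transition state of the substituted carbon at carbon path, next to C9 with a charge of -0.23 e.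

One comparison remains. The barrier in electronic energy above the separated molecules at B3LYP-D3(BJ)/def2-SVP in the gas phase on the substituted carbon at nitrogen path, 11.7 kcal/mol, is lower than that on the substituted carbon at carbon path, 14.3 kcal/mol.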